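`C[c:7]1[n:11][n:10][cH:5][n:8][n:1]1.[CH2:3]=[CH2:4]>>C[C@@:7]12[N:11]=[N:10][C@@H:5]([N:8]=[N:1]1)[CH2:4][CH2:3]2`

`C[c:7]1[n:11][n:10][cH:5][n:8][n:1]1.FC(F)(F)C(F)(F)[CH:3]=[CH2:4]>>C[C@@:7]12[N:11]=[N:10][C@@H:5]([N:8]=[N:1]1)[CH2:4][C@H:3]2C(F)(F)C(F)(F)F`

The pair shown is made of two reactions of a single class: each time, from left to right as drawn, a Diels-Alder reaction of an azine with an alkene or allene.

The single change: C3 of the alkene carries a hydrogen in the hydrogen member and a pentafluoroethyl group in the pentafluoroethyl member. Left-hand side, both members: two separate molecules. One is the azine, a six-membered ring of C7, N11, N10, C5, N8 and N1, with a methyl group on C7 and a hydrogen on C5. The other is the alkene, with C3 and C4 joined by a double bond. Right-hand side, both members: one bicyclic molecule, with C7 and C5 as bridgeheads linked by three two-atom bridges, N1-N8, N11-N10 and C3-C4. Two new bonds are there that the left-hand side lacks: C7-C3 and C5-C4 form. No bond is lost outright. C3-C4 drops to a single bond. C7-N1, C7-N11, N8-C5 and N10-C5 each drop to a single bond. N1-N8 and N11-N10 each rise to a double bond. The pentafluoroethyl group is bonded to C3 on both sides, so it sits directly on an atom whose bonds change. On the left, that atom is an alkene carbon double-bonded to C4. On the right, it is a bridge carbon bonded to C4 and to the bridgehead C7, which places the group next to both of those atoms.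

Only the medium changes; the reaction energies stay electronic and at B3LYP-D3(BJ)/def2-SVP; both reaction energies are defined alike: the difference between the separate, relaxed molecules of the two sides, with the left-hand side subtracted; two reaction energies within 1.0 kcal/mol of each other are too close to call; otherwise the more negative one is named as the lower; the same structures, those optimised in the gas phase, are used in both media.

For the reaction energy in the gas phase the calculation returns -24.9 kcal/mol for the hydrogen member and -21.6 kcal/mol for the pentafluoroethyl member, so that the hydrogen member lies 3.3 kcal/mol lower.

Taken in a conductor-like polarizable continuum model of acetonitrile, the reaction energy is -24.8 kcal/mol in the hydrogen member's case and -20.7 kcal/mol in the pentafluoroethyl member's, so that the hydrogen member lies 4.1 kcal/mol lower.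

On paper, the pentafluoroethyl member's reaction forwards and the hydrogen member's backwards add up to an exchange, whose energy is the pentafluoroethyl member's reaction energy less the hydrogen member's.

The hydrogen member's reaction energy shifts by +0.1 kcal/mol between the gas phase and the conductor-like model of acetonitrile; the pentafluoroethyl member's shifts by +0.9 kcal/mol; the difference was +3.3 kcal/mol and becomes +4.1 kcal/mol: a change of 0.8 kcal/mol.

For 319 counted pairs from 277 reactions of the class, one reaction energy shifts by 1.5 kcal/mol and a pair's difference by 0.7 kcal/mol (median sizes); in eight pairs out of ten the difference changes by 1.3 kcal/mol at most; for the 233 pairs that can be ranked in the gas phase, the ranking in the conductor-like model of acetonitrile is the same in 207, reversed in none and too close to call in 26; this pair is one of the pairs counted for the class.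

On a further pair from this class, the difference in the gas phase serves as the estimate in the conductor-like model of acetonitrile, to within 1.3 kcal/mol eight times out of ten; the lower member stays the lower in 207 of 233 pairs that can be ranked; a difference changes by 0.7 kcal/mol in the median, a reaction energy on its own shifts by 1.5 kcal/mol: at least twice as much; the accuracy of the continuum model is not what these counts test.

Carried over unchanged, this pair's difference would be off by 0.8 kcal/mol, within the 1.3 kcal/mol allowed; in the gas phase as in the conductor-like model of acetonitrile, the lower reaction energy belongs to the hydrogen member.

How often such an estimate holds was counted on some computed cases of the class; for further cases it may hold less often.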